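`[Pd+:4]([c:1]1cccc(N2CCCCCCC2)c1[OH:5])(<-[P:6](C(C)C)(C(C)C)C(C)C)<-[OH:2][B-:8](O)([c:3]1ccc(F)cc1)[OH:7]`

The aryl ring on C1, with its hydroxyl beside the palladium-bearing carbon and its saturated cyclic amine next to that hydroxyl, stays on Pd4 on both sides of the step, and the phosphine on P6 and the oxygen O2 stay there as well.

`[Pd+:4]([c:1]1cccc(N2CCCCCCC2)c1[OH:5])(<-[P:6](C(C)C)(C(C)C)C(C)C)<-[OH:2][B-:8](O)([c:3]1ccc(F)cc1)[OH:7]>>[Pd:4]([c:1]1cccc(N2CCCCCCC2)c1[OH:5])(<-[P:6](C(C)C)(C(C)C)C(C)C)([c:3]1ccc(F)cc1)<-[OH:2][B:8](O)[OH:7]`

The step is a transmetalation, in which an aryl group moves from boron to palladium. Pd4-C3 forms and C3-B8 breaks. P6 belongs to triisopropylphosphine. At the start, Pd4 carries a positive charge and holds C1, P6 and O2, while B8 carries a negative charge and holds O2, O7, another hydroxyl and the fluoroaryl ring through C3, with fluorine para to C3. At the end, Pd4 and B8 are both neutral as drawn, and B8 holds oxygen atoms alone.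

The forecaster began from a zwitterion, a cationic palladium with only a few firm ligands and an essentially open site opposite P6, into which the electron-rich ipso carbon C3 could lean. It reasoned that boron, with its full set of bonds already, holds C3 through a long polarised bond ready to migrate, and that with no ligand to lose and no hydroxide to activate, the step ought to be a compact shift across Pd4, O2, B8 and C3 with a modest barrier. Against that it weighed the bulky phosphine crowding the closing site, the strong donor P6 weakening the new bond opposite it, the para fluorine slightly damping the migrating carbon, and possible steric or hydrogen-bonding stabilisation of the start by the hydroxyl and the cyclic amine. It thought the step clearly downhill, since gas-phase charge separation collapses to a neutral complex, boron regains a stable planar form with oxygens alone, and palladium gains another ligand. It tempered that judgment with the weakly held neutral boron acid on O2 and the mutual strain of the carbons on palladium. For the saddle point it pictured an early to middling structure, with the contact between Pd4 and C3 still incomplete and the C3-B8 bond only partly stretched.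

Only this step of the coupling was computed, starting from the bound boronate. Gas phase and electronic energy hold throughout, and the start of the step is the zero. Structures and energies are those of the neural network potential OrbMol v2, which imitates ωB97M-V/def2-TZVPD; only one starting conformer was followed. The profile holds a climb of 11.1 kcal/mol to the saddle point and a return barrier of 17.6 kcal/mol. The step ends 6.5 kcal/mol below where it began. On the barrier the forecaster said 14.0 kcal/mol, which is 2.9 kcal/mol too high. The guess for end minus start, -11.0 kcal/mol, lay 4.5 kcal/mol too low.

The central pair of bonds comes first. In the starting form Pd4-C3 is 2.35 Å, at the top of the barrier 2.12 Å, in the final form 2.03 Å. The guess for the forming bond at the saddle point, 2.25 Å, lay 0.13 Å too long. C3-B8 goes from 1.65 Å in the starting form to 2.02 Å at the top of the barrier. The forecast of 1.80 Å for the breaking bond at the saddle point was 0.22 Å too short.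

The frame around the metal follows. Around Pd4, C3 faces P6 and O2 faces C1 at the top of the barrier. In the starting form the angle C1-Pd4-O2 is 159°, at the top of the barrier 160°, in the final form 171°. The angle C3-Pd4-O2 moves from 66° through 75° at the top of the barrier to 88°. Pd4-C1 moves from 1.98 Å through 1.99 Å at the top of the barrier to 1.99 Å. Pd4-P6 reads 2.35 Å at the top of the barrier, against 2.29 Å in the starting form and 2.42 Å in the final form. The link between boron and the metal-held oxygen comes next. At the top of the barrier B8-O2 comes to 1.47 Å; it is 1.54 Å in the starting form and 1.40 Å in the final form. The last pair of atoms sits on different ligands: H5 on the hydroxyl of the C1 ring and O7 on boron. The contact H5···O7 reads 2.1 Å at the top of the barrier, against 1.9 Å in the starting form and 5.6 Å in the final form.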